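What does the step `Fc1cc(F)cc([C@@H:8]([CH:1]=[CH2:7])[S:4][C:5]#[N:3])c1>>Fc1cc(F)cc(/[CH:8]=[CH:1]\[CH2:7][N:3]=[C:5]=[S:4])c1` cost in energy, and what does its transition state look like?

Seeing the structures, the forecaster reasoned that the allylic and benzylic position of C8 would make this step unusually easy. As drawn, from left to right, this step is a [3,3]-sigmatropic rearrangement of an allylic cyanate or thiocyanate to an isocyanate or isothiocyanate.

The structures can be read atom by atom. In the reactant, C8 carries the difluorophenyl ring, the sulfur atom S4 and the vinyl group made of C1 and C7. S4 is joined to C5, and C5 is tied to N3 by a triple bond. In the product, C8 has lost the sulfur and keeps the aryl ring, and the chain now ends at C7 with a bond to N3. S4-C8 breaks and N3-C7 forms. C1-C7 drops to a single bond, while C8-C1 rises to a double bond. C5-S4 rises to a double bond, and N3-C5 goes from a triple to a double bond. The aryl ring and its two fluorine atoms stand outside these changes as drawn.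

The forecaster argued that the departing sulfur would leave a well-delocalized carbon center at C8. It reasoned that the new double bond would be conjugated with the aryl ring. The barrier should therefore be lower than an unsubstituted allylic thiocyanate would need. The forecaster judged that the isothiocyanate would be the more stable end of the step. It concluded that the transition state should be early. The forecaster pictured a transition state in which S4-C8 would be stretched beyond a normal single bond and N3-C7 would still be long.

Now for the calculation, beginning with the geometry. At the transition state the reacting atoms S4, C5, N3, C7, C1 and C8 form a ring of six atoms. The path runs in one stage.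

Take the bond that breaks. The optimised structures have S4-C8 at 1.89 Å at the reactant end of the path and S4-C8 at 2.66 Å at the transition state. The forecast of 2.55 Å for S4-C8 was 0.11 Å too short, which counts as a hit.

Next comes the bond that forms. Here the computed geometries have N3-C7 at 1.44 Å at the product end of the path and N3-C7 at 2.24 Å at the transition state. The forecast of 2.25 Å for N3-C7 was 0.01 Å too long, which counts as a hit.

Turning from lengths to bonding, bond orders are Wiberg bond orders in the IAO basis and charges are IAO charges, at B3LYP-D3(BJ)/def2-SVP. How far along its change does each bond stand at the transition state? The computed structure shows an N3-C7 bond order of 0.25 at the transition state and an S4-C8 bond order of 0.28. The thiocyanate part of the ring shows a C5-S4 bond order of 1.50 and an N3-C5 bond order of 2.43. The three-carbon part of the ring shows a C8-C1 bond order of 1.44 and a C1-C7 bond order of 1.49. Expressed as progress, N3-C7 stands at 25% of its change in bond order, and S4-C8 stands at 69% of its change in bond order. On average the two forming and breaking bonds stand at 47% of their change in bond order. The blind forecast that the transition state would be early does not hold: the saddle point is central. As for the sequence, along the path S4-C8 changes before N3-C7.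

The four atoms at the ends of the two changing bonds also carry charges, and each is best read beside its own value in the reactant. For S4 the computed values are 0.22 e on S4 at the reactant end of the path and -0.01 e on S4 at the transition state. For C8 they are -0.15 e on C8 at the reactant end of the path and -0.05 e on C8 at the transition state. For N3 they are -0.23 e on N3 at the reactant end of the path and -0.31 e on N3 at the transition state. For C7 they are -0.27 e on C7 at the reactant end of the path and -0.15 e on C7 at the transition state.

The remaining question is the energy. Unless something else is named, an energy here is an electronic energy at ωB97M-V/def2-TZVP on geometries from B3LYP-D3(BJ)/def2-SVP in the gas phase and a barrier is counted from the minimum at the reactant end of the path. The overall step comes with a reaction energy of -6.5 kcal/mol in electronic energy between the minima at the two ends of the path at ωB97M-V/def2-TZVP//B3LYP-D3(BJ)/def2-SVP in the gas phase.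

Two solvents can be set beside the gas phase. At B3LYP-D3(BJ)/def2-SVP, in electronic energy, the SMD (solvation model based on density) continuum model of toluene in place of the gas phase lowers the barrier, counted from the reactant at its lowest located minimum, by 1.3 kcal/mol. At B3LYP-D3(BJ)/def2-SVP, in electronic energy, the SMD (solvation model based on density) continuum model of acetonitrile in place of the gas phase lowers the barrier, counted from the reactant at its lowest located minimum, by 1.5 kcal/mol.

The height of the climb remains. With the saddle point and the minima on both sides kept as optimised at B3LYP-D3(BJ)/def2-SVP, the barrier in electronic energy above the minimum at the reactant end of the path in the gas phase comes to 15.4 kcal/mol at B3LYP-D3(BJ)/def2-SVP, 24.1 kcal/mol at M06-2X/6-311+G(d,p), 23.1 kcal/mol at M06-2X/6-31G(d), 19.2 kcal/mol at PBE0-D3(BJ)/def2-SVP and 25.6 kcal/mol at ωB97M-V/def2-TZVP. The blind forecast of 23.0 kcal/mol for the barrier in electronic energy above the minimum at the reactant end of the path at ωB97M-V/def2-TZVP//B3LYP-D3(BJ)/def2-SVP in the gas phase was 2.6 kcal/mol too low.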